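Look at the board with me: `CC/[N:9]=[C:2](\c1ccco1)[N:3](C)[C:8](C)=O>>CC[N:9](/[C:2](c1ccco1)=[N:3]/C)[C:8](C)=O`. As drawn, from left to right, this step is a 1,3-shift of an acyl group between the two nitrogens of an amidine. The forecaster's first thought was that the acetyl carbon C8 would leave N3 and attach to N9. It reasoned that the double bond of the amidine would shift at the same time.

Before we follow that thought, read the drawing for yourself. On the left, N3 carries a methyl group and the acetyl group, N9 carries an ethyl group, and C2 carries the furan ring. On the right, the acetyl group sits on N9, the one with the ethyl group. So C8-N9 forms and C8-N3 breaks, C2-N9 drops to a single bond, and N3-C2 rises to a double bond.

What shape would you draw for this crossing? The forecaster pictured a tight ring through N3, C2, N9 and C8 at the transition state. It reasoned that the lone pair of N9 would attack C8 as N3 departed. The forecaster argued that such a ring would force poor orbital overlap. It concluded that this cost would go straight into the barrier.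

And where on the path should the transition state lie? The forecaster reasoned that both sides are acylated amidines, differing only in which nitrogen bears the acetyl group. It expected the step to be close to thermoneutral. The forecaster concluded that the transition state should sit roughly midway. Both partial bonds were expected to be stretched to similar lengths. The forecaster judged N9 to be the better nucleophile, and it expected C8-N9 to be marginally the shorter of the two.

Now you leave the structures and turn to the calculation. The level is ωB97M-V/def2-TZVP//B3LYP-D3(BJ)/def2-SVP in the gas phase and the energies are given in electronic energy, unless something else is named; a barrier is counted from the reactant at its lowest located minimum. Start with the two ends of the step: the calculation returns a reaction energy of 0.0 kcal/mol in electronic energy between the separate, relaxed molecules of the two sides at ωB97M-V/def2-TZVP//B3LYP-D3(BJ)/def2-SVP in the gas phase.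

How high is the crossing between them? The computed answer is a 32.6 kcal/mol barrier in electronic energy above the reactant at its lowest located minimum at ωB97M-V/def2-TZVP//B3LYP-D3(BJ)/def2-SVP in the gas phase. The blind forecast of 28.0 kcal/mol for the barrier in electronic energy above the reactant at its lowest located minimum at ωB97M-V/def2-TZVP//B3LYP-D3(BJ)/def2-SVP in the gas phase was 4.6 kcal/mol too low.

What do the bonds look like at the top? Take the bond being made. The path closes on C8-N9 measuring 1.39 Å at the product end of the path, and the transition state has C8-N9 measuring 1.78 Å at the transition state. The forecast of 1.85 Å for C8-N9 was 0.07 Å too long, which counts as a hit.

Now take the bond being lost. The path opens with C8-N3 measuring 1.40 Å at the reactant end of the path, and the transition state has C8-N3 measuring 1.65 Å at the transition state. The forecast of 1.90 Å for C8-N3 was 0.25 Å too long.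

Set the two side by side. C8-N9 at the transition state, 1.78 Å, is longer than C8-N3, 1.65 Å. So the forecaster's guess that C8-N9 would be marginally the shorter of the two does not hold.

Lengths are one measure; what do the electrons say? The charges are IAO charges and the bond orders are of Wiberg's kind, in the IAO basis, at B3LYP-D3(BJ)/def2-SVP. Look at the atoms in turn. The acetyl carbon goes from a charge of 0.43 e on C8 at the reactant end of the path to a charge of 0.45 e on C8 at the transition state. The nitrogen that lets go goes from a charge of -0.17 e on N3 at the reactant end of the path to a charge of -0.22 e on N3 at the transition state. The nitrogen that attaches goes from a charge of -0.31 e on N9 at the reactant end of the path to a charge of -0.26 e on N9 at the transition state.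

Next, the bonds at the top of the path. Around the acetyl carbon you find C8-N9 with a bond order of 0.53 and C8-N3 with a bond order of 0.66. Inside the amidine you find N3-C2 with a bond order of 1.34 and C2-N9 with a bond order of 1.42.

How far along is that? C8-N9 has covered 46% of the way to its product bond order, and C8-N3 has covered 42% of the way to its product bond order. The two forming and breaking bonds have made 44% of their change in bond order on average. On the place of the top along the path, the blind forecast that the transition state would be central holds: this is a central transition state.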